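Which bonds, named by their atom labels, have to be made and which broken in `Br/[CH:7]=[CH:6]/COC/[CH:9]=[CH:5]/[CH:8]=[CH2:1]>>Br[C@@H:7]1[CH2:1][CH:8]=[CH:5][C@@H:9]2COC[C@H:6]21`?

As drawn, from left to right, this step is an intramolecular Diels-Alder reaction.

C1-C7 and C9-C6 have to be made. Four bonds change their order in the same step: C7-C6 drops to a single bond, C5-C9 drops to a single bond, C1-C8 drops to a single bond, and C8-C5 rises to a double bond. The sigma framework of the chain stays whole, and every carbon of the reactant stays in the product.

The reactant is one open chain, an ether whose oxygen carries two methylene groups. One of these methylene groups is attached to C6 and the other to C9, and this link of three atoms ties the two reacting parts to each other. On the C6 side stands a carbon-carbon double bond: C7 bears the bromine atom and one hydrogen, and C6 bears one hydrogen and the link. On the C9 side stands the diene, the four carbons C9, C5, C8 and C1 in a row. Its double bonds are C5-C9 and C1-C8, and C8-C5 is the single bond between them. C9 bears one hydrogen and the link, C5 and C8 each bear one hydrogen, and C1 is a methylene end with two hydrogens.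

The product has two new rings that share C9-C6. One is a six-membered carbocycle made of C7, C1, C8, C5, C9 and C6. The other is a five-membered ring made of C9, C6, the two methylene carbons and the oxygen. C7 now bears the bromine atom inside the carbocycle, and C1 is a ring methylene group.

In this class one molecule passes through the saddle point; level, geometries and harmonic frequencies: B3LYP-D3(BJ)/def2-SVP, gas phase; both barriers count from the reactant at its lowest located minimum.

The energy that vibrations keep at absolute zero, the zero-point energy, differs between starting point and saddle point: that difference is added.

25.8 kcal/mol in electronic energy, 26.3 kcal/mol with zero-point energy: a correction of +0.5 kcal/mol.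

338 reactions of the class are counted: their median correction is +0.8 kcal/mol, and four of five run from +0.4 kcal/mol to +1.1 kcal/mol.

Adding 0.8 kcal/mol to the electronic barrier of each of these reactions gave the one with zero-point energy to within 0.4 kcal/mol in at least four cases in five: the margin to keep.

25.8 kcal/mol plus 0.8 kcal/mol makes 26.6 kcal/mol; computed: 26.3 kcal/mol; the gap, 0.3 kcal/mol, lies inside the margin.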